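In `O=[S:8]1(=O)[CH2:5][C:3](c2ccccc2)=[C:9](c2ncco2)[CH2:2]1>>O=[S:8]=O.c1ccc([C:3](=[CH2:5])[C:9](c2ncco2)=[CH2:2])cc1` two bonds have to break, C5-S8 and C2-S8, both at the one sulfur atom, and no two atoms that stand apart in the reactant become bonded. The reactant is a cyclic sulfone, a five-membered ring of one sulfur and four carbon atoms. S8 carries two oxygen atoms, each by a double bond, and has a methylene carbon on either side, C5 and C2. These methylene carbons are attached to C3 and C9, the two carbons of the ring's double bond. C3 bears a phenyl group. C9 bears an oxazole ring, joined through the carbon that stands between that ring's nitrogen and oxygen. The two carbon-sulfur bonds differ, as drawn, in what stands next to them: C5 is the neighbour of the phenyl-bearing C3, and C2 the neighbour of the oxazole-bearing C9. As the ring opens, S8 leaves with its two oxygen atoms as sulfur dioxide. C5-C3 rises to a double bond, C9-C2 rises to a double bond, and C3-C9 drops to a single bond. The open-chain product is a diene, with C5 and C2 as its terminal methylene carbons.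

A card (a summary in numbers, counted over reactions of one class) of this reaction's class rests on 32 reactions that we have computed ourselves; each is, as drawn, a cheletropic loss of sulfur dioxide from a 3-sulfolene to a diene; all of them start from a 3,4-disubstituted 3-sulfolene with a methoxy, methoxycarbonyl, phenyl or trifluoromethyl group on a double-bond carbon of the ring; in all they have 14 to 20 non-hydrogen atoms. Among the card's reactions the group on the other double-bond carbon changes. All energies here are electronic, at ωB97M-V/def2-TZVP//B3LYP-D3(BJ)/def2-SVP in the gas phase, and a barrier is measured from the minimum at the reactant end of the path. The card's barriers have a median of 33.7 kcal/mol; eight of ten lie between 33.2 kcal/mol and 35.6 kcal/mol. On its own members, one left out at a time, the card's estimate errs by 1.3 kcal/mol on the mean and stays within two kcal/mol for 81% of them. For this reaction the estimate, the median of the other members, is 33.6 kcal/mol. For this reaction the calculation gives a barrier of 36.4 kcal/mol. The range of eight in ten of the card's barriers has this one over its upper end. The estimate stands 2.8 kcal/mol too low, which is larger than the 1.3 kcal/mol that the card errs by on the mean. For the two breaking bonds the card keeps two counts: one of the shorter and one of the longer in each reaction; at the saddle point, the shorter breaking bond (C2-S8 here) spans 2.09 Å to 2.30 Å over the card's middle eight tenths, is estimated at 2.23 Å and calculated at 2.15 Å; the longer breaking bond (C5-S8 here) spans 2.35 Å to 2.45 Å over the card's middle eight tenths, is estimated at 2.40 Å and calculated at 2.51 Å.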